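`C[C:1](=O)[O:8][N-:4][C:2](=[O:6])[c:9]1cccc(C#N)c1`

Start with the nitrogen N4 as drawn: it carries the negative charge, and it has two neighbours. On one side sits O8, which bears an acetyl group through C1. On the other sits the carbonyl carbon C2, with its oxygen O6 and the aryl ring attached at C9. That ring has a cyano group meta to C9. Here is the whole step: `C[C:1](=O)[O:8][N-:4][C:2](=[O:6])[c:9]1cccc(C#N)c1>>C[C:1](=O)[O-:8].N#Cc1ccc[c:9]([N:4]=[C:2]=[O:6])c1`. The step drawn here, read from left to right, is a Lossen rearrangement of an O-acyl hydroxamate anion to an isocyanate and a carboxylate ion. What has to happen in the drawing? You can count it off: C9-N4 forms, C9-C2 breaks and N4-O8 breaks, and C2-N4 rises to a double bond. The acetyl group leaves with O8 as the carboxylate, and the ring ends up on nitrogen in the isocyanate.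

What would you expect from these structures alone? The forecaster pictured the ring and the leaving acetate moving together in one motion. It reasoned that this would keep the barrier in check. It mistakenly judged the acetate to be about as good a leaving group as one could ask for, when acetate is only a moderate one, far poorer than a sulfonate. The forecaster expected the cyano group to make the ring a poorer migrator. It also expected that group to deepen the reactant well. It thought the meta position should mute both effects. For the overall energy, the forecaster reasoned that a weak nitrogen-oxygen single bond would be traded for a strong carbon-nitrogen double bond. It expected the charge to end on a carboxylate stabilised by the surrounding continuum. It concluded that the step should be favourable.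

How high is the climb, then? One convention first: energies are given in electronic energy at ωB97M-V/def2-TZVP//B3LYP-D3(BJ)/ma-def2-SVP (with p functions on hydrogen) in a conductor-like polarizable continuum model of water, unless something else is named, and a barrier is counted from the reactant at its lowest located minimum; the geometries were optimised in that medium too. The calculation gives a 32.6 kcal/mol barrier in electronic energy above the reactant at its lowest located minimum at ωB97M-V/def2-TZVP//B3LYP-D3(BJ)/ma-def2-SVP (with p functions on hydrogen) in a conductor-like polarizable continuum model of water. The blind forecast of 23.0 kcal/mol for the barrier in electronic energy above the reactant at its lowest located minimum at ωB97M-V/def2-TZVP//B3LYP-D3(BJ)/ma-def2-SVP (with p functions on hydrogen) in a conductor-like polarizable continuum model of water lies 9.6 kcal/mol under the calculated value.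

Which other numbers belong to this same saddle point? Start from the bare electronic energy and go kind by kind. Zero-point energy is the vibrational energy that a molecule keeps even in its lowest vibrational state. With that term you arrive at a 29.6 kcal/mol barrier in electronic energy with zero-point energy above the reactant at its lowest located minimum at ωB97M-V/def2-TZVP//B3LYP-D3(BJ)/ma-def2-SVP (with p functions on hydrogen) in a conductor-like polarizable continuum model of water. Enthalpy stands at a 30.3 kcal/mol barrier in enthalpy above the reactant at its lowest located minimum at ωB97M-V/def2-TZVP//B3LYP-D3(BJ)/ma-def2-SVP (with p functions on hydrogen) in a conductor-like polarizable continuum model of water. Free energy comes next, with a 28.0 kcal/mol barrier in free energy (harmonic, 1 atm) above the reactant at its lowest located minimum at ωB97M-V/def2-TZVP//B3LYP-D3(BJ)/ma-def2-SVP (with p functions on hydrogen) in a conductor-like polarizable continuum model of water. Change the treatment of the low modes and you have a 28.7 kcal/mol barrier in free energy (low modes after Grimme, 1 atm) above the reactant at its lowest located minimum at ωB97M-V/def2-TZVP//B3LYP-D3(BJ)/ma-def2-SVP (with p functions on hydrogen) in a conductor-like polarizable continuum model of water. And the standard state? The harmonic treatment then gives a 28.0 kcal/mol barrier in free energy (harmonic, 1 M) above the reactant at its lowest located minimum at ωB97M-V/def2-TZVP//B3LYP-D3(BJ)/ma-def2-SVP (with p functions on hydrogen) in a conductor-like polarizable continuum model of water. The treatment of the low modes gives a 28.7 kcal/mol barrier in free energy (low modes after Grimme, 1 M) above the reactant at its lowest located minimum at ωB97M-V/def2-TZVP//B3LYP-D3(BJ)/ma-def2-SVP (with p functions on hydrogen) in a conductor-like polarizable continuum model of water.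

What if you keep the geometries and change the level? Across the five levels, the barrier in electronic energy above the reactant at its lowest located minimum in a conductor-like polarizable continuum model of water, always with the saddle point and the minima on both sides as optimised at B3LYP-D3(BJ)/ma-def2-SVP (with p functions on hydrogen), comes to 29.1 kcal/mol at B3LYP-D3(BJ)/ma-def2-SVP (with p functions on hydrogen), 26.7 kcal/mol at B3LYP-D3(BJ)/def2-TZVP, 34.1 kcal/mol at M06-2X/def2-TZVP, 31.5 kcal/mol at ωB97X-D/def2-TZVP and 32.6 kcal/mol at ωB97M-V/def2-TZVP.

Where does the step lead? The path ends with a reaction energy of -27.5 kcal/mol in electronic energy between the minima at the two ends of the path at ωB97M-V/def2-TZVP//B3LYP-D3(BJ)/ma-def2-SVP (with p functions on hydrogen) in a conductor-like polarizable continuum model of water. The path also shows a reaction energy of -32.2 kcal/mol in electronic energy between the minima at the two ends of the path at B3LYP-D3(BJ)/ma-def2-SVP (with p functions on hydrogen) in a conductor-like polarizable continuum model of water. The products come out with a reaction energy of -24.2 kcal/mol in electronic energy between the separate, relaxed molecules of the two sides at ωB97M-V/def2-TZVP//B3LYP-D3(BJ)/ma-def2-SVP (with p functions on hydrogen) in a conductor-like polarizable continuum model of water. The blind forecast of -30.0 kcal/mol for the reaction energy in electronic energy between the separate, relaxed molecules of the two sides at ωB97M-V/def2-TZVP//B3LYP-D3(BJ)/ma-def2-SVP (with p functions on hydrogen) in a conductor-like polarizable continuum model of water lies 5.8 kcal/mol under the calculated value.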